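Take a look at this step with me, class: `N#CC[C@H:7]1[CH:4]=[CH:5][CH2:8][O:9][S@:1]1=O>>N#CC/[CH:7]=[CH:4]/[CH:5]=[CH2:8].O=[S:1]=[O:9]`.

The forecaster reasoned that the two bonds on their way out would be very unlike each other. What can you read off the drawing for yourself? The ring holds six atoms: S1, O9, C8, C5, C4 and C7. C7 carries the cyanomethyl group, S1 carries a second oxygen outside the ring, and C4 and C5 share the ring's double bond. C7-S1 and C8-O9 break. C7-C4 and C5-C8 each rise to a double bond, C4-C5 drops to a single bond, and O9-S1 gains double-bond character. The step drawn here, read from left to right, is a retro-hetero-Diels-Alder loss of sulfur dioxide from a sultine to a diene.

What would you guess for those two breaking bonds? The forecaster judged C7-S1 to be long and weak from the start. It reasoned that the oxygen on sulfur could accept electron density, and it expected the cyanomethyl group to stabilize the character developing on C7. The forecaster concluded that C7-S1 would be stretched very long at the transition state and close to nonbonding. The carbon-oxygen bond should start shorter and stronger, and the forecaster expected C8-O9 to lag, stretched but with real contact remaining.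

And the height of the pass? The forecaster reasoned that a sultine like this would revert to diene and sulfur dioxide on mild warming, and it expected a free energy barrier that mild warming could pay for. The forecaster pictured the carbon-sulfur bond as all but gone and the carbon-oxygen bond as partly broken, and it concluded that the saddle point would lie midway between the ring and the fragments.

Now open the calculation. Do we have a true saddle point? The structure has a single imaginary frequency of 393i cm-1.

Start with the carbon-sulfur bond, where the optimised structures show C7-S1 measuring 1.88 Å at the reactant end of the path and C7-S1 measuring 2.32 Å at the transition state. The forecast of 2.55 Å for C7-S1 came out 0.23 Å too long.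

Cross the ring to the oxygen side, and you meet C8-O9 measuring 1.43 Å at the reactant end of the path and C8-O9 measuring 1.93 Å at the transition state. The forecast of 2.05 Å for C8-O9 came out 0.12 Å too long, which counts as a hit.

What does the imaginary mode do with this pair? C7-S1 makes up 21% of the stretching of the two breaking bonds in the imaginary mode, and C8-O9 makes up 79% of the stretching of the two breaking bonds in the imaginary mode.

Lengths are one ruler, and bond orders are another. Charges are IAO charges and bond orders are Wiberg bond orders in the IAO basis, at B3LYP-D3(BJ)/def2-SVP. At the saddle point you read C7-S1 with a bond order of 0.37 at the transition state and C8-O9 with a bond order of 0.42. The two bonds are more evenly broken than the forecaster guessed when it pictured C7-S1 as all but gone and C8-O9 as lagging behind. The carbon chain of the coming diene shows C7-C4 with a bond order of 1.37, C5-C8 with a bond order of 1.40 and C4-C5 with a bond order of 1.46. Sulfur and its departing ring oxygen show O9-S1 with a bond order of 1.10.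

How far along is the whole event? On average the two breaking bonds stand at 56% of their change in bond order. The blind forecast that the transition state would be central holds: the saddle point is central. Along the path the bonds change in one stage.

Now the charges, atom by atom. For the carbon that parts from oxygen, you have a charge of -0.06 e on C8 at the reactant end of the path and a charge of -0.12 e on C8 at the transition state. For that oxygen itself, the calculation has a charge of -0.56 e on O9 at the reactant end of the path and a charge of -0.67 e on O9 at the transition state.

Time for energies. The level is ωB97M-V/def2-TZVP//B3LYP-D3(BJ)/def2-SVP in the gas phase and the energies are given in free energy (harmonic, 1 atm), unless something else is named; a barrier is counted from the minimum at the reactant end of the path. What is the overall balance of the step? The calculation arrives at a -0.7 kcal/mol reaction energy in free energy (harmonic, 1 atm) between the minima at the two ends of the path at ωB97M-V/def2-TZVP//B3LYP-D3(BJ)/def2-SVP in the gas phase.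

And what does the passage cost? The step needs a barrier of 23.5 kcal/mol in free energy (harmonic, 1 atm) above the minimum at the reactant end of the path at ωB97M-V/def2-TZVP//B3LYP-D3(BJ)/def2-SVP in the gas phase. The blind forecast of 21.0 kcal/mol for the barrier in free energy (harmonic, 1 atm) above the minimum at the reactant end of the path at ωB97M-V/def2-TZVP//B3LYP-D3(BJ)/def2-SVP in the gas phase came out 2.5 kcal/mol too low.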